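Student: When somebody quotes the barrier of this cycloaddition, which number do they mean?

Tutor: Look at the drawn structures before any number. In `N#C[C:1]#[N+:8][O-:7]` the carbon C1 carries a cyano group and is joined to N8, which bears the formal positive charge, and N8 is joined to O7, which bears the negative one. In `O=[N+]([O-])/[CH:5]=[CH:9]/C(F)(F)F` the carbon C5 carries a nitro group and C9 a trifluoromethyl group, on opposite sides of the double bond. In the product `N#C[C:1]1=[N:8][O:7][C@@H:5]([N+](=O)[O-])[C@@H:9]1C(F)(F)F` C1-C9 is a new bond and O7-C5 is a new bond. At the transition state the reacting atoms form a ring of five atoms.

From the structures alone, the forecaster reasoned that both partners are electron-poor, so the orbital match should be imperfect and the barrier should be pushed up. It reasoned as well that the three-atom unit is a very reactive one and that the alkene is strongly activated, so the cost should stay limited. For the reaction energy it expected a strongly negative value, since two pi bonds would be traded for two sigma bonds. The forecaster thought that the lost conjugation between alkene and nitro group would cost only a small amount.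

Now an energy is needed, and with it a convention: what follows is electronic energy at ωB97M-V/def2-TZVP on geometries from B3LYP-D3(BJ)/def2-SVP in the gas phase wherever nothing else is named, with each barrier counted from the separated molecules. Under that convention the saddle point shows a 12.9 kcal/mol barrier in electronic energy above the separated molecules at ωB97M-V/def2-TZVP//B3LYP-D3(BJ)/def2-SVP in the gas phase. The blind forecast of 14.0 kcal/mol for the barrier in electronic energy above the separated molecules at ωB97M-V/def2-TZVP//B3LYP-D3(BJ)/def2-SVP in the gas phase came out 1.1 kcal/mol too high, which counts as a hit. For the whole step the calculation finds a reaction energy in electronic energy between the separate, relaxed molecules of the two sides at ωB97M-V/def2-TZVP//B3LYP-D3(BJ)/def2-SVP in the gas phase that comes to -49.4 kcal/mol. On that second quantity, the blind forecast of -46.0 kcal/mol for the reaction energy in electronic energy between the separate, relaxed molecules of the two sides at ωB97M-V/def2-TZVP//B3LYP-D3(BJ)/def2-SVP in the gas phase came out 3.4 kcal/mol too high.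

Next, change the kind of energy and keep everything else. With zero-point energy, going from electronic energy to electronic energy with zero-point energy at B3LYP-D3(BJ)/def2-SVP in the gas phase moves the barrier, counted from the separated molecules, by 0.1 kcal/mol, which counts as about the same. With thermal terms, going from electronic energy to enthalpy at B3LYP-D3(BJ)/def2-SVP in the gas phase moves the barrier, counted from the separated molecules, by 0.4 kcal/mol, which counts as about the same. The free energy is another matter: going from electronic energy to free energy (harmonic, 1 atm) at B3LYP-D3(BJ)/def2-SVP in the gas phase raises the barrier, counted from the separated molecules, by 11.7 kcal/mol. The treatment of low modes after Grimme gives each vibration an entropy between that of a harmonic oscillator and that of a free rotor, closer to the rotor the softer the vibration, while zero-point energy and enthalpy stay harmonic. With it, going from electronic energy to free energy (low modes after Grimme, 1 atm) at B3LYP-D3(BJ)/def2-SVP in the gas phase raises the barrier, counted from the separated molecules, by 12.4 kcal/mol. Changing the standard state as well, the same saddle point stands for a 22.7 kcal/mol barrier in free energy (harmonic, 1 M) above the separated molecules at ωB97M-V/def2-TZVP//B3LYP-D3(BJ)/def2-SVP in the gas phase.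

Finally, the starting point of the count. The two partners can form a complex, and from there the calculation has a 16.3 kcal/mol barrier in electronic energy above the complex of the two partners at ωB97M-V/def2-TZVP//B3LYP-D3(BJ)/def2-SVP in the gas phase.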